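`c1ccc([C:7]#[N+:4][CH2-:8])cc1.COCC[C:5]#[CH:2]>>COCC[C:5]1=[CH:2][C:7](c2ccccc2)=[N:4][CH2:8]1`

`c1ccc([C:7]#[N+:4][CH2-:8])cc1.FC(F)(F)OC[C:5]#[CH:2]>>FC(F)(F)OC[C:5]1=[CH:2][C:7](c2ccccc2)=[N:4][CH2:8]1`

As drawn, from left to right, either reaction is a 1,3-dipolar cycloaddition of a nitrile ylide to an alkyne.

Swap one group on the alkyne and the methoxymethyl member becomes the trifluoromethoxy member. In both, the alkyne carbon C5 carries a methylene, and that methylene bears the changed group: a methoxymethyl group in the methoxymethyl member, a trifluoromethoxy group in the trifluoromethoxy member. The changed group sits next to C5, an atom that gains a bond, and is attached to none of the reacting atoms directly.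

The other partner is the same in both: `[CH2-:8][N+:4]#[C:7]c1ccccc1`, a nitrile ylide with a phenyl ring on C7, N4 in the middle and a methylene end at C8, drawn with a positive formal charge on N4 and a negative one on C8. The alkyne is terminal: C2 carries a hydrogen, and C5 carries the side chain.

Two bonds form, C7-C2 and C8-C5, and no bond breaks as drawn. C2-C5, a triple bond in the alkyne, is a double bond in the product, and the carbon-nitrogen triple bond of the ylide is a double bond there too. The formal charges are gone. Each product is a neutral five-membered ring of C5, C2, C7, N4 and C8, with the phenyl ring on C7 and the side chain on C5: `COCCC1=CC(c2ccccc2)=NC1` for the methoxymethyl member, `FC(F)(F)OCC1=CC(c2ccccc2)=NC1` for the trifluoromethoxy member.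

The level B3LYP-D3(BJ)/def2-SVP and the gas phase apply to every barrier here; either member's barrier starts from the separated molecules; each structure is optimised at B3LYP-D3(BJ)/def2-SVP, and the harmonic frequencies are computed on it at the same level; gaps of 1.0 kcal/mol or less are left uncalled; a free energy here means 298.15 K and an ideal gas at 1 atm for every molecule; from two separated molecules a barrier in free energy also counts the free motion that is lost when the two move as one at the saddle point, which the electronic energy leaves out.

In electronic energy the barrier is 8.1 kcal/mol for the methoxymethyl member and 2.2 kcal/mol for the trifluoromethoxy member; the gap is 5.9 kcal/mol, and the lower barrier is the trifluoromethoxy member's.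

The barriers in free energy are 20.1 kcal/mol for the methoxymethyl member and 14.3 kcal/mol for the trifluoromethoxy member: the two lie 5.8 kcal/mol apart, and the trifluoromethoxy member has the lower barrier.

Between electronic energy and free energy the two barriers move by +12.0 kcal/mol (the methoxymethyl member) and +12.1 kcal/mol (the trifluoromethoxy member): the gap (the trifluoromethoxy member's barrier less the methoxymethyl member's) goes from -5.9 kcal/mol to -5.8 kcal/mol and so moves by 0.1 kcal/mol.

For the 164 pairs counted in this class, which 191 reactions make up, a single barrier moves by a median of 12.4 kcal/mol, the gap of a pair by a median of 0.5 kcal/mol, signs left aside; eight of ten gaps stay within 1.1 kcal/mol; counted over the 113 pairs whose gap is called in electronic energy: the same order in free energy in 100, the other order in 1, too close to call in 12; this pair is among those counted.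

Turning to a further pair of the class, what the gap is in electronic energy serves as the estimate in free energy, and eight of ten stay within 1.1 kcal/mol of that; a barrier by itself moves by 12.4 kcal/mol in the median, at least twice as far as a gap (0.5 kcal/mol); these numbers leave aside how near the harmonic treatment comes to the truth.

This pair's own move of the gap, 0.1 kcal/mol, lies within the 1.1 kcal/mol that covers eight cases of ten; the trifluoromethoxy member has the lower barrier in electronic energy and in free energy alike: the order holds.

How often such an estimate holds was counted on some computed cases of the class; for further cases it may hold less often.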